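As drawn, the alkene `N#CC[C:4]1=[CH:7]CCCC1` is a six-membered ring whose double bond joins C4 and C7. C4 carries the cyanomethyl group and a ring methylene, and C7 carries one hydrogen and a ring methylene. The cyano group stands one carbon away from C4. The other molecule, nitrous oxide `[N-:8]=[N+:1]=[O:6]`, is a chain of three atoms with N1 in the centre, a formal negative charge on the terminal N8 and a formal positive charge on N1. O6 is the other end of the chain.

Either end of that chain can bond to either alkene carbon, so two products can be drawn. One path goes by the name cyanomethyl-bearing carbon at oxygen: `[N-:8]=[N+:1]=[O:6].N#CC[C:4]1=[CH:7]CCCC1>>N#CC[C@@:4]12CCCC[C@@H:7]1[N:8]=[N:1][O:6]2`. On it, O6-C4 and N8-C7 form. The rival goes by the name cyanomethyl-bearing carbon at nitrogen: `[N-:8]=[N+:1]=[O:6].N#CC[C:4]1=[CH:7]CCCC1>>N#CC[C@:4]12CCCC[C@H:7]1[O:6][N:1]=[N:8]2`. On it, O6-C7 and N8-C4 form. On both paths C4-C7 drops to a single bond, and so does O6-N1. At each transition state the reacting atoms form a ring of five atoms.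

The forecaster reasoned that the filled orbital of the alkene would feed the empty orbital of the dipole. It reasoned that N8 would carry the largest lobe of that empty orbital. The forecaster reasoned that alkyl substitution would push the filled lobe of the alkene toward C7, and that C7 would suit N8 best. The forecaster judged that the group on C4 would sit more easily beside the small oxygen than beside N8. The forecaster expected that the path with O6 on C4 would have the lower barrier.

The setting, unless another is named: electronic energy, ωB97M-V/def2-TZVP//B3LYP-D3(BJ)/def2-SVP, the gas phase, with a barrier measured from the separated molecules. The blind forecast that the cyanomethyl-bearing carbon at oxygen path would have the lower barrier does not hold: the barrier in electronic energy above the separated molecules at ωB97M-V/def2-TZVP//B3LYP-D3(BJ)/def2-SVP in the gas phase on the cyanomethyl-bearing carbon at nitrogen path, 30.4 kcal/mol, and that on the cyanomethyl-bearing carbon at oxygen path, 30.2 kcal/mol, are about the same. The barrier in electronic energy above the separated molecules at ωB97M-V/def2-TZVP//B3LYP-D3(BJ)/def2-SVP in the gas phase of the cyanomethyl-bearing carbon at oxygen path and that of the cyanomethyl-bearing carbon at nitrogen path lie 0.2 kcal/mol apart, which counts as about the same. The cyanomethyl-bearing carbon at oxygen path and the cyanomethyl-bearing carbon at nitrogen path lie too close to name a winner.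

The next question is how far each transition state has come along its forming bonds. The bond orders are of Wiberg's kind, in the IAO basis, at B3LYP-D3(BJ)/def2-SVP. For the pair O6-C4 and N8-C7, O6-C4 stands at 34% of its change in bond order at the transition state of the cyanomethyl-bearing carbon at oxygen path, and N8-C7 stands at 47% of its change in bond order. The pair on the rival path is O6-C7 and N8-C4: O6-C7 stands at 36% of its change in bond order at the transition state of the cyanomethyl-bearing carbon at nitrogen path, and N8-C4 stands at 46% of its change in bond order. The two paths are about the same in the mean share of their change in bond order that the two forming bonds have made and the synchronicity, all at the transition state, and the transition state is central in both paths.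

The paths part in what they make. The drawn products each fuse a five-membered ring to the six-membered ring, and N8 and N1 stay doubly bonded. In `N#CC[C@@:4]12CCCC[C@@H:7]1[N:8]=[N:1][O:6]2`, O6 sits on C4 and N8 on C7; in `N#CC[C@:4]12CCCC[C@H:7]1[O:6][N:1]=[N:8]2`, N8 sits on C4 and O6 on C7. Between these two products, the reaction energy in electronic energy between the separate, relaxed molecules of the two sides at ωB97M-V/def2-TZVP//B3LYP-D3(BJ)/def2-SVP in the gas phase on the cyanomethyl-bearing carbon at oxygen path, -13.2 kcal/mol, is lower than that on the cyanomethyl-bearing carbon at nitrogen path, -11.7 kcal/mol.

One question remains: how far the two barriers hang on the method.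

The barrier in electronic energy above the separated molecules at B3LYP-D3(BJ)/def2-SVP in the gas phase on the cyanomethyl-bearing carbon at nitrogen path, 24.7 kcal/mol, and that on the cyanomethyl-bearing carbon at oxygen path, 24.7 kcal/mol, are about the same.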